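`CC[C:1](C)=[N+:2]=[N-:8].COC(=O)C[C:3]#[C:7]C`

Question: how high is the barrier of this step, and how far does that number differ from level to level when the optimised structures stay as they are?

Answer: the bonds change in a ring of five atoms at the saddle point, C1, N2, N8, C7 and C3, in the step `CC[C:1](C)=[N+:2]=[N-:8].COC(=O)C[C:3]#[C:7]C>>CC[C@@:1]1(C)[N:2]=[N:8][C:7](C)=[C:3]1CC(=O)OC`. As drawn, from left to right, this step is a 1,3-dipolar cycloaddition of a diazo compound to an alkyne. On the left, C1 carries an ethyl and a methyl group and heads the chain C1, N2, N8. C3 and C7 are the two carbons of the triple bond: C3 bears the methylene group that leads to the methyl ester, and C7 bears a methyl group. C1-C3 and N8-C7 are the new bonds. C1-N2 drops to a single bond. C3-C7 is drawn triple on the left and double on the right.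

Two questions are open. How high does the saddle point stand above the two separate molecules, and what is the reaction energy of the step? What do other levels give for these same structures?

The saddle point and the minima on both sides were optimised at B3LYP-D3(BJ)/def2-SVP, and each further level here is a single point on those structures. Here the level is B3LYP-D3(BJ)/def2-SVP in the gas phase, energies are told in electronic energy and a barrier is measured from the separated molecules, save where something else is named. The starting point is a 9.2 kcal/mol barrier above the separated molecules, in electronic energy at B3LYP-D3(BJ)/def2-SVP in the gas phase. For the whole step the calculation gives a -58.7 kcal/mol reaction energy between the separate, relaxed molecules of the two sides, in electronic energy at B3LYP-D3(BJ)/def2-SVP in the gas phase.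

The basis set comes next, and the next level keeps the functional of the geometry's own level. On the same geometries the calculation yields a 12.3 kcal/mol barrier above the separated molecules, in electronic energy at B3LYP-D3(BJ)/def2-TZVP//B3LYP-D3(BJ)/def2-SVP in the gas phase. The step as a whole comes out with a -53.0 kcal/mol reaction energy between the separate, relaxed molecules of the two sides, in electronic energy at B3LYP-D3(BJ)/def2-TZVP//B3LYP-D3(BJ)/def2-SVP in the gas phase. From B3LYP-D3(BJ)/def2-SVP to B3LYP-D3(BJ)/def2-TZVP//B3LYP-D3(BJ)/def2-SVP the barrier, counted from the separated molecules, rises by 3.1 kcal/mol; both barriers are in electronic energy in the gas phase.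

Three further levels share that basis set, each with a functional of its own. On those geometries the first of them places the saddle point at an 11.7 kcal/mol barrier above the separated molecules, in electronic energy at PBE0-D3(BJ)/def2-TZVP//B3LYP-D3(BJ)/def2-SVP in the gas phase. The full step has a -62.5 kcal/mol reaction energy between the separate, relaxed molecules of the two sides, in electronic energy at PBE0-D3(BJ)/def2-TZVP//B3LYP-D3(BJ)/def2-SVP in the gas phase. From B3LYP-D3(BJ)/def2-SVP to PBE0-D3(BJ)/def2-TZVP//B3LYP-D3(BJ)/def2-SVP the barrier, counted from the separated molecules, rises by 2.5 kcal/mol; both barriers are in electronic energy in the gas phase.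

The second of the three yields, on the same geometries, a 15.4 kcal/mol barrier above the separated molecules, in electronic energy at ωB97X-D/def2-TZVP//B3LYP-D3(BJ)/def2-SVP in the gas phase. For the product side, the figure is a -59.8 kcal/mol reaction energy between the separate, relaxed molecules of the two sides, in electronic energy at ωB97X-D/def2-TZVP//B3LYP-D3(BJ)/def2-SVP in the gas phase. From B3LYP-D3(BJ)/def2-SVP to ωB97X-D/def2-TZVP//B3LYP-D3(BJ)/def2-SVP the barrier, counted from the separated molecules, rises by 6.2 kcal/mol; both barriers are in electronic energy in the gas phase.

On those geometries the third of the three comes to a 13.0 kcal/mol barrier above the separated molecules, in electronic energy at ωB97M-V/def2-TZVP//B3LYP-D3(BJ)/def2-SVP in the gas phase. Across the step stands a -62.0 kcal/mol reaction energy between the separate, relaxed molecules of the two sides, in electronic energy at ωB97M-V/def2-TZVP//B3LYP-D3(BJ)/def2-SVP in the gas phase. From B3LYP-D3(BJ)/def2-SVP to ωB97M-V/def2-TZVP//B3LYP-D3(BJ)/def2-SVP the barrier, counted from the separated molecules, rises by 3.8 kcal/mol; both barriers are in electronic energy in the gas phase.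

The last level differs from the geometry's own level in both functional and basis set. On the same geometries it gives a 12.0 kcal/mol barrier above the separated molecules, in electronic energy at M06-2X/6-31G(d)//B3LYP-D3(BJ)/def2-SVP in the gas phase. The step then carries a -63.5 kcal/mol reaction energy between the separate, relaxed molecules of the two sides, in electronic energy at M06-2X/6-31G(d)//B3LYP-D3(BJ)/def2-SVP in the gas phase. From B3LYP-D3(BJ)/def2-SVP to M06-2X/6-31G(d)//B3LYP-D3(BJ)/def2-SVP the barrier, counted from the separated molecules, rises by 2.8 kcal/mol; both barriers are in electronic energy in the gas phase.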